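`FC(F)(F)/[CH:5]=[CH:4]/[CH:3]=[CH2:7].FC(F)[CH:6]=[O:1]`

A trifluoromethyl group stands on C5, one end of the diene chain, and a difluoromethyl group stands on C6, the carbonyl carbon of the aldehyde, in the reaction `FC(F)(F)/[CH:5]=[CH:4]/[CH:3]=[CH2:7].FC(F)[CH:6]=[O:1]>>FC(F)[C@H:6]1[CH2:7][CH:3]=[CH:4][C@@H:5](C(F)(F)F)[O:1]1`. The other end of the chain, C7, is a methylene end; C3 and C4 are the inner carbons, with one hydrogen each, and O1 carries no substituent. As drawn, from left to right, this step is a hetero-Diels-Alder reaction of a diene with a heterodienophile. Two bonds form, C7-C6 and C5-O1. The product as drawn is a six-membered ring of O1, C6, C7, C3, C4 and C5, with the two fluorinated groups on the two carbons flanking O1. In that drawing C3-C4 rises to a double bond, and each of C7-C3, C4-C5 and C6-O1 drops to a single bond. At the saddle point the reacting atoms form a ring of six atoms, and the arrangement is endo, with difluoromethyl as the reference group.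

The saddle point and the minima on both sides were optimised at B3LYP-D3(BJ)/def2-SVP, and every other level here is a single point on those geometries. How high does this saddle point stand above the separated molecules, how far does the number differ from level to level, and what reaction energy comes with each level? The setting, unless another is named: electronic energy, B3LYP-D3(BJ)/def2-SVP, the gas phase, with a barrier measured from the separated molecules. The geometry's own level gives a barrier of 14.6 kcal/mol in electronic energy above the separated molecules at B3LYP-D3(BJ)/def2-SVP in the gas phase. For the step from reactants to product it gives a reaction energy that comes to -32.9 kcal/mol in electronic energy between the separate, relaxed molecules of the two sides at B3LYP-D3(BJ)/def2-SVP in the gas phase. What does the dispersion term do to the barrier? At B3LYP-D3(BJ)/def2-SVP, in electronic energy, the D3(BJ) dispersion term lowers the barrier, counted from the separated molecules, by 7.6 kcal/mol.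

Next in line is B3LYP/def2-SVP, the same functional and basis set with the dispersion term removed. This single point returns a barrier of 22.2 kcal/mol in electronic energy above the separated molecules at B3LYP/def2-SVP//B3LYP-D3(BJ)/def2-SVP in the gas phase. Beside it stands a reaction energy that comes to -26.6 kcal/mol in electronic energy between the separate, relaxed molecules of the two sides at B3LYP/def2-SVP//B3LYP-D3(BJ)/def2-SVP in the gas phase. A change of basis set, with the functional kept, leads to B3LYP/6-31G(d). Here the calculation arrives at a barrier of 21.7 kcal/mol in electronic energy above the separated molecules at B3LYP/6-31G(d)//B3LYP-D3(BJ)/def2-SVP in the gas phase. The step itself comes with a reaction energy that comes to -26.1 kcal/mol in electronic energy between the separate, relaxed molecules of the two sides at B3LYP/6-31G(d)//B3LYP-D3(BJ)/def2-SVP in the gas phase. What separates this barrier from the one at the geometry's own level? With B3LYP-D3(BJ)/def2-SVP as the reference, B3LYP/6-31G(d)//B3LYP-D3(BJ)/def2-SVP gives a barrier, counted from the separated molecules, that is 7.1 kcal/mol higher, in electronic energy in the gas phase.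

The remaining level changes functional and basis set at once: M06-2X/def2-TZVP. Its single points yield a barrier of 21.0 kcal/mol in electronic energy above the separated molecules at M06-2X/def2-TZVP//B3LYP-D3(BJ)/def2-SVP in the gas phase. For the step they yield a reaction energy that comes to -34.4 kcal/mol in electronic energy between the separate, relaxed molecules of the two sides at M06-2X/def2-TZVP//B3LYP-D3(BJ)/def2-SVP in the gas phase. And what separates this barrier from the one at the geometry's own level? With B3LYP-D3(BJ)/def2-SVP as the reference, M06-2X/def2-TZVP//B3LYP-D3(BJ)/def2-SVP gives a barrier, counted from the separated molecules, that is 6.4 kcal/mol higher, in electronic energy in the gas phase.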